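Bonds to make and break in `C[C:2]#[C:5]C.Cl[B:9](Cl)[Cl:8]>>C/[C:2](=[C:5](\C)[Cl:8])[B:9](Cl)Cl`: C2-B9 and C5-Cl8 are new, and B9-Cl8 is lost. The step drawn here, read from left to right, is a haloboration of an alkyne, boron and the halogen adding to one side over four centres. On the left stands the alkyne `C[C:2]#[C:5]C`, a chain of four carbons with the triple bond in the middle: C2 and C5 are its two inner atoms, and each carries one methyl group. Its partner is boron trichloride, `Cl[B:9](Cl)[Cl:8]`: B9 holds three chlorines, Cl8 among them, and has no other neighbour. On the right stands one molecule, the product `C/[C:2](=[C:5](\C)[Cl:8])[B:9](Cl)Cl`. C2-C5 is drawn double there. C2 bears a methyl group and B9, and B9 bears two chlorines. C5 bears a methyl group and Cl8. Neither of these two carbons carries a hydrogen. As drawn, the two methyl groups are cis across C2-C5, and B9 and Cl8 are cis as well. Both levels are run on one set of geometries, from B3LYP-D3(BJ)/def2-SVP; reaction energies are differences between the separate, relaxed molecules of the two sides; the energies are electronic, in the gas phase. This step's reaction energy reads -15.4 kcal/mol at B3LYP-D3(BJ)/def2-SVP and -13.3 kcal/mol at ωB97M-V/def2-TZVP; that is a shift of +2.1 kcal/mol. For this class (62 counted steps), the median shift is +3.8 kcal/mol, with eight of ten between +2.6 kcal/mol and +4.3 kcal/mol; this step is among those counted and lies under that span. With a further step of this class in hand, the class's rule gives its reaction energy at ωB97M-V/def2-TZVP as the one at B3LYP-D3(BJ)/def2-SVP plus 3.8 kcal/mol, allowing 1.2 kcal/mol (how far the span above reaches from its median); that margin is on the change of level alone. This step by the rule: -15.4 kcal/mol plus 3.8 kcal/mol comes to -11.6 kcal/mol; at ωB97M-V/def2-TZVP the calculation gives -13.3 kcal/mol; 1.7 kcal/mol apart, outside the margin.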